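`C[Se@@:2](=[O:7])[CH2:4]/[CH:9]=[CH:6]/c1ccccc1Cl`

As drawn, the selenium atom Se2 carries a methyl group, the oxygen O7 and the methylene carbon C4; C4 is attached to C9, and C9 is joined by a double bond, drawn trans, to C6, which bears a hydrogen and an ortho-chlorophenyl group. The step is drawn as `C[Se@@:2](=[O:7])[CH2:4]/[CH:9]=[CH:6]/c1ccccc1Cl>>C[Se:2][O:7][C@H:6](c1ccccc1Cl)[CH:9]=[CH2:4]`. The step drawn here, read from left to right, is a [2,3]-sigmatropic rearrangement of an allylic sulfoxide or selenoxide (the Mislow-Evans type).

The reactant, `C[Se@@:2](=[O:7])[CH2:4]/[CH:9]=[CH:6]/c1ccccc1Cl`, is a selenoxide whose selenium is drawn as a stereocentre, with O7 doubly bonded to it. The three carbons C4, C9 and C6 form the chain on selenium, and C6 is the end of that chain remote from Se2. In the reactant C6 bears no oxygen, and the only heteroatom on the aryl ring is the chlorine, which lies outside the set of reacting atoms. The methyl group on Se2 and the ortho-chlorophenyl group on C6 also lie outside that set, and both remain in place in the product.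

The bond C6-O7 forms and the bond C4-Se2 breaks. C6-C9 drops to a single bond, C9-C4 rises to a double bond, and Se2-O7 drops to a single bond. At the saddle point the reacting atoms Se2, O7, C6, C9 and C4 form a ring of five atoms.

The product, `[CH2:4]=[CH:9][C@H:6]([O:7][Se:2]C)c1ccccc1Cl`, has a new carbon-oxygen bond that links C6 to the oxygen still held by selenium, and a new terminal double bond between C9 and C4. C6 is now a stereocentre, and Se2 bears only the methyl group and O7.

Electronic energies in the gas phase, barriers from the reactant at its lowest located minimum; both levels on geometries from B3LYP-D3(BJ)/def2-SVP. The barrier of this step: 17.8 kcal/mol at M06-2X/def2-TZVP; 17.2 kcal/mol at ωB97M-V/def2-TZVP; the move, -0.6 kcal/mol. Among the 99 steps of its class computed alike the median move is +0.4 kcal/mol; between -0.2 kcal/mol and +1.0 kcal/mol lie eight of ten: this step lies under the lower end of that span. The class's median move, +0.4 kcal/mol, is small: what counts on a next step of this class computed alike is the allowance: the barrier at M06-2X/def2-TZVP with the median added came within 0.6 kcal/mol of the barrier at ωB97M-V/def2-TZVP in eight of ten or more of these steps. This step's own sum, 18.2 kcal/mol, misses its barrier at ωB97M-V/def2-TZVP by 1.0 kcal/mol: more than the allowance; without the median added the miss is 0.6 kcal/mol; this step is itself among the 99 steps counted.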